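Begin at the reactant end of the path, before any bond has started to change. What lies in front of you? Two separate molecules, and the whole step, with its reacting atoms labelled, runs `O=c1o[c:9](-c2ccccc2)[cH:6][cH:3][cH:8]1.CS[C:1]#[CH:5]>>CS[C:1]1=[CH:5][C@H:8]2C(=O)O[C@:9]1(c1ccccc1)[CH:6]=[CH:3]2`. The step drawn here, read from left to right, is a Diels-Alder reaction of a 2-pyrone with an alkyne.

Now read the structures one at a time. Take the pyrone. Go round its six-membered ring and you meet the carbonyl carbon, the ring oxygen, C9, C6, C3 and C8, and then the carbonyl carbon again. That makes five carbons and one oxygen. Which atoms react? The four-carbon stretch from C9 to C8 is the diene, with its double bonds between C9 and C6 and between C3 and C8. And what does each end of it bear? C9 carries the phenyl group and the ring oxygen, and it has no hydrogen. C8 carries one hydrogen and stands next to the carbonyl carbon. C6 and C3, the two inner carbons, carry one hydrogen each.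

Turn to the alkyne. Its triple bond joins C1 and C5. C1 bears a methylthio group, attached through sulfur. C5 is the terminal carbon and bears one hydrogen.

Which atom goes to which? Two bonds form: C8-C5 and C9-C1. The hydrogen-bearing end of the alkyne joins the hydrogen-bearing end of the diene, and the carbon with the methylthio group joins the carbon with the phenyl group.

What happens to the bonds already there? C3-C6 rises to a double bond. C8-C3 and C6-C9 each drop to a single bond. C5-C1 drops from a triple to a double bond. The ring oxygen stays bonded to C9 and to the carbonyl carbon, and no bond breaks in this step.

What do you hold at the product end? A bicyclic adduct with C8 and C9 as its bridgeheads. Three bridges of two atoms each link them: C5 and C1, with the methylthio group on C1; C3 and C6, each with its hydrogen; and the carbonyl carbon with the ring oxygen. C9 now carries the phenyl group, the ring oxygen, C1 and C6. C8 carries its hydrogen, the carbonyl carbon, C3 and C5.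

Energies are electronic, at B3LYP-D3(BJ)/def2-SVP in the gas phase, counted from the complex of the two partners; how far a bond has come means the share made of its change in Wiberg bond order between the path's two ends. The barrier comes to 25.2 kcal/mol, the reaction energy to -25.3 kcal/mol. The saddle point has C8-C5 at 2.08 Å (bond order 0.40) and C9-C1 at 2.41 Å (bond order 0.25). At the saddle point the two forming bonds have come 34% of their way on the mean; its class, 157 steps computed alike, has a median of 33%, with eight of ten from 31% to 35%: this step lies at the upper edge of that span, within a point of its end. These steps split at their median reaction energy, -31.9 kcal/mol: the more downhill half has its saddle points at a median of 32%, the other half at 34%: in this class the bonds have come less far at the saddle points of the more downhill steps; this step is of the less downhill half. Three classes computed alike, in the order of their median reaction energies, each with that median and with the median of how far the bonds have come at its saddle points: a 1,3-dipolar cycloaddition of a carbonyl oxide to an alkene, 66 steps: -52.5 kcal/mol, 21%; this step's class, 157 steps: -31.9 kcal/mol, 33%; a retro-Diels-Alder loss of carbon dioxide from the bicyclic adduct of a 2-pyrone and an alkene, 59 steps: -8.5 kcal/mol, 54%. Within 2 points of the median of this step's class: there lie eight of ten or more of its steps, and so much a next step of the class has to allow for; less far the more downhill that next step is.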